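What barrier, and what lengths of the two changing bonds at the transition state, belong to the step `[N:2]1(CCC[CH2:9][Br:6])CCN(C(C)=O)C[C@H]1c1ccccc1>>c1(ccccc1)[C@@H]1CN(C(C)=O)CC[N+:2]12[CH2:9]CCC2.[Br-:6]`?

The forecaster's first thought was that N2 should attack C9 from the back and expel bromide. It reasoned that two neutral groups would become a cation and an anion, so the barrier should be paid largely by internal electrostatics. The forecaster expected three features to lower the cost: bromide as a good leaving group, the open methylene at C9 and the tether closing a five-membered ring. It thought that the phenyl-bearing carbon on N2 would raise the cost, and that the short tether should keep the attack angle from being linear. It reasoned that the amide dipole could help the developing charges only slightly. The forecaster judged these features against each other to reach its figure for the barrier. It reasoned that charge would have to separate substantially before bromide could leave, and it expected C9-Br6 to be clearly stretched at the saddle point. The forecaster thought that N2-C9 would remain clearly longer there than in the product, and that the ring constraint should keep it from shortening much.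

As drawn, the step is a ring closure in which an amine expels bromide from its own chain. In this step N2-C9 forms and C9-Br6 breaks. The drawn product holds a new five-membered ring and a formal positive charge on nitrogen, beside a bromide ion.

Behind both geometries and energies stands OrbMol v2, a neural network potential. Numbers mean gas-phase free energy (298 K, 1 atm, low modes treated after Grimme), measured from the path's first minimum, if nothing else is said.

The step carries a reaction energy of 11.2 kcal/mol from the first minimum to the last, the products staying together as an ion pair. For the climb to the saddle point, the calculation arrives at a barrier that comes to 26.5 kcal/mol. The blind forecast of 22.0 kcal/mol for the barrier lies 4.5 kcal/mol under the calculated value. A single starting conformer lies behind the barrier.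

Now the transition state itself. Wiberg bond orders are those of GFN2-xTB. The saddle point carries N2-C9 with a bond order of 0.37 in the transition structure and C9-Br6 with a bond order of 0.51.

For the bond to nitrogen, the optimised structure shows an N2-C9 separation of 1.99 Å in the transition structure. The forecast of 2.10 Å for N2-C9 is 0.11 Å longer than the calculated value. In the product, the calculation yields an N2-C9 separation of 1.54 Å at the path's product end.

The bond to bromine comes next, with C9-Br6 at 1.95 Å in the path's first minimum and C9-Br6 measuring 2.54 Å at the transition state. The forecast of 2.60 Å for C9-Br6 is 0.06 Å longer than the calculated value. The potential aims to copy ωB97M-V in def2-TZVPD. The uphill reaction energy belongs to the gas phase. A polar solvent stabilises the ammonium and bromide ions, and there such a ring closure runs downhill.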